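On the left stands `C[N+:5](=[CH2:9])[CH-:3]/[CH:2]=[C:4](/C#N)[CH3:1]`. N5 bears the formal positive charge and carries a methyl group, the methylene carbon C9 through a double bond, and C3, which bears the formal negative charge. C3 is joined to C2, C2 is double-bonded to C4, and C4 holds a cyano group and a methyl group, C1. On the right stands `C[N:5]([CH3:9])/[CH:3]=[CH:2]\[C:4](C#N)=[CH2:1]`, where N5 carries two methyl groups and C4, with its cyano group, belongs to a diene running from C1 to C3.

The step drawn here, read from left to right, is a [1,6] shift of hydrogen from a methyl group, cis to the dipole on the far carbon of the vinyl group, to the methylene end of a vinyl azomethine ylide, giving an N-methyl-1-aminodiene.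

Which bonds have to change? H1, one of the three hydrogens on C1, has to pass from that carbon to C9: H1-C9 forms and H1-C1 breaks. The drawing asks for changes in the chain between them as well. C1-C4 rises to a double bond, C4-C2 drops to a single bond, C2-C3 rises to a double bond and N5-C9 drops to a single bond.

How long are the two bonds to the travelling hydrogen at the saddle point? The optimised structure has lengths of 1.47 Å for H1-C9 and 1.30 Å for H1-C1 at the transition state. For comparison, the path opens with H1-C1 at 1.12 Å at the reactant end of the path. It closes with H1-C9 at 1.11 Å at the product end of the path.

Lengths of two different bonds leave open how far each has come, and bond orders can address that. Charges are IAO charges and bond orders are Wiberg bond orders in the IAO basis, at B3LYP-D3(BJ)/def2-SVP. How far has each bond travelled on its way from reactant to product? H1-C9 has made 37% of its change in bond order at the transition state, and H1-C1 has made 39% of its change in bond order. Does one of the pair stand in front of the other? At the transition state, H1-C1 and H1-C9 are about equally far along.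

What has happened in the chain at this point? The saddle point shows a C1-C4 bond order of 1.26 at the transition state beside a C4-C2 bond order of 1.35. At the other end of the chain, the computed structure has a C2-C3 bond order of 1.47 and an N5-C9 bond order of 1.24.

What charge does the hydrogen carry on its way? The calculation finds H1 with a charge of 0.13 e at the reactant end of the path and H1 with a charge of 0.13 e at the transition state.

Where between reactant and product does the saddle point lie? This is an early transition state. Does anything stand between the two ends of the path, or is it a single passage? Along the path the bonds change in one stage.

Now the energies. The setting, unless another is named: electronic energy, PBE0-D3(BJ)/def2-SVP//B3LYP-D3(BJ)/def2-SVP, the gas phase, with a barrier measured from the minimum at the reactant end of the path. How high is the climb to this saddle point? It comes out as a barrier of 2.8 kcal/mol at PBE0-D3(BJ)/def2-SVP//B3LYP-D3(BJ)/def2-SVP in the gas phase, in electronic energy, above the minimum at the reactant end of the path.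

Where does the step end? The diene on the right closes the path with a -16.6 kcal/mol reaction energy at PBE0-D3(BJ)/def2-SVP//B3LYP-D3(BJ)/def2-SVP in the gas phase, in electronic energy, between the minima at the two ends of the path.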